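`C/[C:3](N)=[NH+:4]\[C-:8](C)C.O[CH3:2]`

Which bonds have to be made and broken among C8, C2, C3 and H2 in `C/[C:3](N)=[NH+:4]\[C-:8](C)C.O[CH3:2]>>C[CH:3](N)[NH:4][C:8](C)(C)[CH2:2]O`?

This step is classed by the bonds that change in it: a carbon-carbon bond forms, a carbon-hydrogen bond forms, a carbon-hydrogen bond breaks and a carbon-nitrogen double bond becomes a single bond; the other members are steps that start from two molecules, taken from a public data set and computed anew, that share this pattern. Of a structure only the changing bonds, and which of them have an atom in common, decide on membership; 10 non-hydrogen atoms is the largest member's size.

What are the two molecules? The first has a core of three atoms: C3, N4 and C8. C3 carries a methyl group and an amino group and has a double bond to N4. N4 bears one hydrogen and a formal positive charge, and a single bond joins it to C8. C8 bears two methyl groups and a formal negative charge, and the molecule as drawn is neutral overall. The second molecule is methanol: C2 bears the hydroxyl group and three hydrogens, and H2 is one of these three.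

Which atoms do the new bonds join? C8-C2 forms between the negatively charged carbon of the first molecule and the carbon of methanol. C3-H2 forms at the carbon with the double bond, and C2-H2 breaks in the same step. C2 and H2, bonded to each other in methanol, end up on C8 and C3, the two carbons flanking N4.

What is new in the product? Both formal charges are gone. C3 now bears the former H2 and has a single bond to N4, and C8 now bears C2. C2 is a methylene end carrying the hydroxyl group and two hydrogens.

Measured from the separated molecules, the two barriers share one level, B3LYP-D3(BJ)/def2-SVP, which also gave geometries and harmonic frequencies; each gas counts as ideal, 1 atm, 298.15 K; in this class two molecules meet at the saddle point. The Gibbs free energy of activation is the electronic barrier plus the changes in zero-point energy and thermal enthalpy, plus the entropy term, which is minus the temperature times the change in entropy. +12.6 kcal/mol: that is the correction of this step, whose barrier is 23.6 kcal/mol in electronic energy and 36.2 kcal/mol in free energy. +14.1 kcal/mol is the entropy term by itself: where two molecules moved and turned freely, one unit does so at the saddle point, and the rest has become vibration. Among 64 steps of this class the correction runs from +8.0 kcal/mol to +11.4 kcal/mol in four cases of five, with +9.7 kcal/mol as its median; the step told here lies over that range. The rule to carry over: electronic barrier plus 9.7 kcal/mol gives the barrier in free energy, within 1.7 kcal/mol for at least four in five counted steps. 23.6 kcal/mol plus 9.7 kcal/mol makes 33.3 kcal/mol; computed: 36.2 kcal/mol; the gap, 2.9 kcal/mol, lies outside the margin.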